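`Fc1ccccc1-[n:3]1[n:8][n:9][c:6](C(F)(F)F)[n:2]1`

A five-membered ring of four nitrogens and one carbon carries the two substituents of the reactant. N3 bears the fluorophenyl group, whose fluorine stands on the aryl carbon next to the point of attachment, and C6 bears the trifluoromethyl group. Within the ring N3 is bonded to N2 and N8, and C6 is bonded to N2 and N9, so N2 bridges the two substituted ring atoms while N8 and N9 are bonded to each other. The reaction as drawn is `Fc1ccccc1-[n:3]1[n:8][n:9][c:6](C(F)(F)F)[n:2]1>>Fc1ccccc1[N-:3][N+:2]#[C:6]C(F)(F)F.[N:8]#[N:9]`. The step drawn here, read from left to right, is a loss of dinitrogen from a 2,5-disubstituted tetrazole to a nitrile imine. C6-N9 and N3-N8 break, N8 and N9 leave as dinitrogen, and N3, N2 and C6 remain as a chain that holds both substituents.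

From these structures the forecaster reasoned that the tetrazole ring would be robust and slow to fragment. The forecaster argued that the trifluoromethyl group on C6 would leave the developing cationic end of the dipole less comfortable. The forecaster thought that the fluoroaryl group on N3 would help a little by spreading the developing negative charge. The forecaster judged N3-N8 to be the weaker of the two breaking bonds, and it expected that bond to run ahead of C6-N9. The forecaster reasoned that the fragments would lie above the ring in energy, and it concluded that the transition state would be central. The forecaster expected one transition state, no intermediate and a single stage from ring to fragments.

Now to the calculation. The level is B3LYP-D3(BJ)/def2-SVP in the gas phase and the energies are given in electronic energy, unless something else is named; a barrier is counted from the minimum at the reactant end of the path. The charges are IAO charges and the bond orders are of Wiberg's kind, in the IAO basis. The bonds to watch on the climb are N3-N8 and C6-N9: at 26% of the stretch of the path in which the bonds change the electronic energy at B3LYP-D3(BJ)/def2-SVP in the gas phase is 24.8 kcal/mol above the minimum at the reactant end of the path, with C6-N9 at 1.38 Å (bond order 1.16), N3-N8 at 1.89 Å (0.64). In which sequence do these two bonds change? The blind forecast that N3-N8 would change before C6-N9 along the path holds: along the path N3-N8 changes before C6-N9. N3-N8 reaches half of its change at 27% of the stretch of the path in which the bonds change, and C6-N9 reaches half of its change at 62% of that stretch.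

Where on the path does the transition state lie? The transition state comes at 67% of that stretch. The blind forecast that the transition state would be central does not hold: judged by how far the bond changes have come, the transition state is late. How high does the path reach there? The calculation finds a barrier in electronic energy above the minimum at the reactant end of the path at B3LYP-D3(BJ)/def2-SVP in the gas phase that comes to 37.1 kcal/mol, beside a barrier in electronic energy above the minimum at the reactant end of the path at ωB97M-V/def2-TZVP//B3LYP-D3(BJ)/def2-SVP in the gas phase that comes to 46.2 kcal/mol. For that height, the blind forecast of 38.0 kcal/mol for the barrier in electronic energy above the minimum at the reactant end of the path at B3LYP-D3(BJ)/def2-SVP in the gas phase lies 0.9 kcal/mol over the calculated value and counts as a hit. Next, the shape of the path: the blind forecast that the path would run in one stage does not hold: the path runs in two stages through a single transition state, with no minimum between them.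

On the descent the bonds to watch are again C6-N9 and N3-N8: at 98% of the stretch of the path in which the bonds change the electronic energy at B3LYP-D3(BJ)/def2-SVP in the gas phase is 26.4 kcal/mol above the minimum at the reactant end of the path, with C6-N9 at 2.33 Å (bond order 0.09), N3-N8 at 2.54 Å (0.07). The point at 98% of that stretch is not the path's end: its energy stands 9.7 kcal/mol above the minimum at the product end of the path. The calculation gives a 16.7 kcal/mol reaction energy in electronic energy between the minima at the two ends of the path at B3LYP-D3(BJ)/def2-SVP in the gas phase.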